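The problem as it is set: take the step `C[C:5](C)=[C:4](C)C[CH2:2][C:3](N)=O>>C[C:5](C)([C:3](N)=O)[C:4]1(C)C[CH2:2]1`. How high is the barrier, and where does the saddle point stand between reactant and product? On the convention: the level is B3LYP-D3/TZVP in the gas phase and the energies are given in electronic energy, unless something else is named; a barrier is counted from the reactant as the data set optimised it on its own. The saddle point and the energies, at B3LYP-D3/TZVP, come from the RGD1 data set, which assigned the saddle point to this reaction with a trained classifier and reports no path followed from it at a DFT level; ours, on the data set's geometries, are the bond orders and charges, at B3LYP-D3(BJ)/def2-SVP.

I begin with the drawn structures. The reactant `C[C:5](C)=[C:4](C)C[CH2:2][C:3](N)=O` is an open chain. One end is an alkene whose two carbons, C4 and C5, carry only carbon groups. The other end is a primary amide whose carbonyl carbon is C3. C3 is bonded to the methylene C2, and one further methylene links C2 to C4.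

Now the product `C[C:4]1([C:5](C)(C)[C:3](N)=O)C[CH2:2]1`. The amide carbon sits on C5, next to two methyl groups. C4 is part of a three-membered ring that contains C2 and the linking methylene. So I can commit to the bonds. C2-C3 breaks. C2-C4 forms. C3-C5 forms. C4-C5 drops to a single bond. The four reacting atoms C2, C3, C5 and C4 make a ring of four at the transition state. The amide group changes its place from C2 to C5, and C2 closes the small ring.

What would one expect from this alone? The forecaster reasoned that nothing ionic or radical could ease such a step in the gas phase. It reasoned that the cyclic array of electrons should suit a smooth saddle point poorly. The forecaster pictured an awkward geometry, in which C2 should swing toward C4 while C3 should reach over to C5. The barrier was therefore expected to stand above those of ordinary pericyclic steps. On the lengths, the forecaster thought that C2-C3 should be stretched but not gone. It thought that C2-C4 should be the shorter of the two, since ring closure was expected to be the more advanced event.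

Now the energy. The calculation gives a barrier in electronic energy at B3LYP-D3/TZVP in the gas phase (above the reactant as the data set optimised it on its own) that comes to 87.6 kcal/mol. On the barrier: the blind forecast of 60.0 kcal/mol for the barrier in electronic energy at B3LYP-D3/TZVP in the gas phase (above the reactant as the data set optimised it on its own) came out 27.6 kcal/mol too low. For the balance of the two sides the calculation gives a reaction energy of 12.3 kcal/mol in electronic energy at B3LYP-D3/TZVP in the gas phase (between the molecules of the two sides, each as the data set optimised it on its own). The way back has a reverse barrier in electronic energy at B3LYP-D3/TZVP in the gas phase (above the product as the data set optimised it on its own) that comes to 75.2 kcal/mol.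

Next the geometry of the four-membered ring. The calculation finds 1.98 Å for C2-C4 and 1.66 Å for C3-C5 and 1.88 Å for C2-C3 at the transition state. On the ring-closing bond: the forecast of 2.05 Å for C2-C4 came out 0.07 Å too long, which counts as a hit. On the breaking bond: the forecast of 2.25 Å for C2-C3 came out 0.37 Å too long.

How far has each bond come? I need a scale for that: bond orders are Wiberg bond orders in the IAO basis and charges are IAO charges, at B3LYP-D3(BJ)/def2-SVP on the data set's geometries. On the amide's new bond: C3-C5 has made 80% of its change in bond order at the transition state. On the other two: C2-C4 has made 29% of its change in bond order, and C2-C3 has made 39% of its change in bond order. The guess that C2-C4 would be the shorter bond, with ring closure the more advanced event, did not hold. The former double bond shows a bond order of 1.07 for C4-C5. I set the two forming bonds side by side: C3-C5 is further along than C2-C4 at the transition state. Against the breaking bond, at the transition state, C3-C5 is further along than C2-C3. The calculation puts this unevenness as a synchronicity of 0.69 at the transition state.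

What remains is the position of the saddle point. On the average: the three forming and breaking bonds have made 49% of their change in bond order on average at the transition state. I commit: the saddle point is central.

In short: a barrier of 87.6 kcal/mol in electronic energy at B3LYP-D3/TZVP in the gas phase (above the reactant as the data set optimised it on its own); a central transition state.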